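The bonds to be made and broken stand in the drawing `[H]/N=[C:6](\C)[N:2](O)[C:4](C)=[O:7]>>[H]/N=[C:6](\C)[O:7]/[C:4](C)=[N:2]/O`.
Sorted by what happens to the bonds, this step stands with steps that start from one molecule, from two public data sets, recomputed at one level, in which likewise a carbon-oxygen bond forms, a carbon-nitrogen bond breaks, a carbon-nitrogen single bond becomes a double bond and a carbon-oxygen double bond becomes a single bond.
In the steps of one class the same bonds change and the same ones share an atom; the members have at most 10 non-hydrogen atoms.

C6-O7 is the bond to be made and C6-N2 the bond to be broken, and two further bonds change their order among the same four atoms. The reactant is an open-chain molecule built round N2, which carries three groups: a hydroxyl group, the carbon C4 and the carbon C6. C4 bears a methyl group and a double bond to O7, an acetyl group on the nitrogen. C6 bears a methyl group and a double bond to an imine nitrogen with one hydrogen on it. In the step, C6-O7 forms and C6-N2 breaks. C4-N2 rises to a double bond, and C4-O7 drops to a single bond. At the saddle point the reacting atoms C6, N2, C4 and O7 form a ring of four atoms. The product is an open-chain isomer of the reactant, with O7 as a new bridge between C6 and C4. C6 now bears O7 in place of N2, C4 bears O7 through a single bond, and N2 is bound to C4 through a double bond.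

The two barriers told here count from the minimum at the reactant end of the path; in this class one molecule passes through the saddle point; all at B3LYP-D3(BJ)/def2-SVP in the gas phase, the geometries and harmonic frequencies too.
The zero-point energy is the vibrational energy left at absolute zero; the saddle point's share less the starting point's is added to the electronic barrier.
This step's barrier: 59.5 kcal/mol in electronic energy, 57.1 kcal/mol with zero-point energy; the correction is -2.4 kcal/mol.
In the 111 steps counted for this class the median correction is -2.5 kcal/mol, four in five from -2.8 kcal/mol to -1.6 kcal/mol; this step's correction lies inside that range.
With only the electronic barrier of a further step in hand: take off 2.5 kcal/mol, keep 0.9 kcal/mol as margin; at least four of five counted steps lay inside.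
Tried on this step: 59.5 kcal/mol with 2.5 kcal/mol taken off comes to 57.0 kcal/mol; the calculation gives 57.1 kcal/mol: 0.1 kcal/mol off, inside the margin.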